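The question is how high the barrier of the step `c1cc(C2CCCC2)[n:7][c:1]([N:6]=[N+:2]=[N-:4])c1>>c1cc(C2CCCC2)[n:7]2[n:4][n:2][n:6][c:1]2c1` is, and on what the number quoted for its one saddle point depends.

N7-N4 is the bond that has to be made: the terminal azide nitrogen N4 closes onto the ring nitrogen N7. No bond has to be broken as drawn. C1-N6 gains double-bond character, and the order of N2-N4 goes down. The drawn product has a new five-membered ring of four nitrogens and one carbon, fused to the six-membered ring, which still carries the cyclopentyl group.

As drawn, from left to right, this step is an azide-tetrazole ring closure.

Three things are open. From which point is the climb counted? How far does the number move when the same structures are treated at other levels? And what does a continuum medium do to it?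

An energy needs a convention, and here it is this: the level is ωB97M-V/def2-TZVP//B3LYP-D3(BJ)/def2-SVP in the gas phase and the energies are given in electronic energy, unless something else is named; a barrier is counted from the reactant at its lowest located minimum. The calculation places the saddle point at a barrier of 19.0 kcal/mol in electronic energy above the reactant at its lowest located minimum at ωB97M-V/def2-TZVP//B3LYP-D3(BJ)/def2-SVP in the gas phase.

Now the starting point. One molecule reacts here, so there are no two partners to separate. The path does have a minimum at its reactant end, and that minimum is a starting point of its own. From there, the step has a barrier of 19.0 kcal/mol in electronic energy above the minimum at the reactant end of the path at ωB97M-V/def2-TZVP//B3LYP-D3(BJ)/def2-SVP in the gas phase.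

Next comes the level of theory, with the structures held fixed and the energy evaluated anew. Side by side, on the geometries optimised at B3LYP-D3(BJ)/def2-SVP, the saddle point's and those of the minima on both sides, the barrier in electronic energy above the reactant at its lowest located minimum in the gas phase comes to 19.5 kcal/mol at B3LYP-D3(BJ)/def2-SVP, 22.4 kcal/mol at M06-2X/def2-TZVP, 18.8 kcal/mol at PBE0-D3(BJ)/def2-TZVP, 19.5 kcal/mol at ωB97X-D/6-311+G(d,p) and 19.0 kcal/mol at ωB97M-V/def2-TZVP. Each of these can also be read as a shift against the level of the geometries. For the first hybrid functional in the list, in electronic energy in the gas phase, the change from B3LYP-D3(BJ)/def2-SVP to M06-2X/def2-TZVP//B3LYP-D3(BJ)/def2-SVP raises the barrier, counted from the reactant at its lowest located minimum, by 2.9 kcal/mol. The second case runs like this: in electronic energy in the gas phase, the change from B3LYP-D3(BJ)/def2-SVP to PBE0-D3(BJ)/def2-TZVP//B3LYP-D3(BJ)/def2-SVP moves the barrier, counted from the reactant at its lowest located minimum, by 0.7 kcal/mol, which counts as about the same. For the range-separated functional with the triple-zeta basis and diffuse functions, in electronic energy in the gas phase, the change from B3LYP-D3(BJ)/def2-SVP to ωB97X-D/6-311+G(d,p)//B3LYP-D3(BJ)/def2-SVP moves the barrier, counted from the reactant at its lowest located minimum, by 0.0 kcal/mol, which counts as about the same.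

Last comes the medium, with two continuum models for each of two solvents. For the first solvent, going from the gas phase to a conductor-like polarizable continuum model of acetonitrile at B3LYP-D3(BJ)/def2-SVP, in electronic energy, lowers the barrier, counted from the reactant at its lowest located minimum, by 1.3 kcal/mol. With its second model, going from the gas phase to the SMD (solvation model based on density) continuum model of acetonitrile at B3LYP-D3(BJ)/def2-SVP, in electronic energy, lowers the barrier, counted from the reactant at its lowest located minimum, by 2.2 kcal/mol. Turning to the other solvent, going from the gas phase to a conductor-like polarizable continuum model of toluene at B3LYP-D3(BJ)/def2-SVP, in electronic energy, moves the barrier, counted from the reactant at its lowest located minimum, by 0.7 kcal/mol, which counts as about the same. Its second model completes the set: going from the gas phase to the SMD (solvation model based on density) continuum model of toluene at B3LYP-D3(BJ)/def2-SVP, in electronic energy, lowers the barrier, counted from the reactant at its lowest located minimum, by 1.3 kcal/mol.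

It remains to see where the step leads.

The step has a reaction energy of -5.7 kcal/mol in electronic energy between the minima at the two ends of the path at ωB97M-V/def2-TZVP//B3LYP-D3(BJ)/def2-SVP in the gas phase.

The calculation also has a reaction energy of -0.2 kcal/mol in electronic energy between the minima at the two ends of the path at B3LYP-D3(BJ)/def2-SVP in the gas phase.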